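The molecule `[O:3]=[c:5]1cccc(F)[nH:7]1` is built on a six-membered ring. In it N7 carries H7 and stands between two carbons: C5, which bears the oxygen O3, and the ring carbon that bears the fluorine. The other reactant is a single water molecule, `[OH2:1]`, whose oxygen O1 holds H1. The reaction as drawn is `Fc1ccc[c:5](=[O:3])[nH:7]1.[OH2:1]>>Fc1ccc[c:5]([OH:3])[n:7]1.[OH2:1]`. Reading the two sides against each other, H7-O1 and O3-H1 form, while H7-N7 and O1-H1 break. C5-O3 drops to a single bond. As drawn, from left to right, this step is a tautomerisation by a 1,3-proton shift over one relay molecule.

How high is the barrier of this step? Which kind of energy does a quoted value refer to, and from which starting point is it counted? Each barrier discussed below belongs to this one saddle point. Energies are given in electronic energy at ωB97M-V/def2-TZVP//B3LYP-D3(BJ)/ma-def2-SVP (with p functions on hydrogen) in a conductor-like polarizable continuum model of water and a barrier is counted from the separated molecules, unless something else is named; the geometries were optimised in that medium too.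

The discussion starts from the electronic energy, where the step has a 7.4 kcal/mol barrier at ωB97M-V/def2-TZVP//B3LYP-D3(BJ)/ma-def2-SVP (with p functions on hydrogen) in a conductor-like polarizable continuum model of water, in electronic energy, above the separated molecules. The next entry is a 5.7 kcal/mol barrier at ωB97M-V/def2-TZVP//B3LYP-D3(BJ)/ma-def2-SVP (with p functions on hydrogen) in a conductor-like polarizable continuum model of water, in electronic energy with zero-point energy, above the separated molecules. For the enthalpy, the calculation finds a 4.2 kcal/mol barrier at ωB97M-V/def2-TZVP//B3LYP-D3(BJ)/ma-def2-SVP (with p functions on hydrogen) in a conductor-like polarizable continuum model of water, in enthalpy, above the separated molecules.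

The free energy of activation is the difference in Gibbs free energy between the saddle point and the state from which the count starts. In the harmonic treatment, the step shows a 15.5 kcal/mol barrier at ωB97M-V/def2-TZVP//B3LYP-D3(BJ)/ma-def2-SVP (with p functions on hydrogen) in a conductor-like polarizable continuum model of water, in free energy (harmonic, 1 atm), above the separated molecules. The treatment of the low modes gives a 15.6 kcal/mol barrier at ωB97M-V/def2-TZVP//B3LYP-D3(BJ)/ma-def2-SVP (with p functions on hydrogen) in a conductor-like polarizable continuum model of water, in free energy (low modes after Grimme, 1 atm), above the separated molecules. The standard state is the remaining choice, and the harmonic value for it is a 13.6 kcal/mol barrier at ωB97M-V/def2-TZVP//B3LYP-D3(BJ)/ma-def2-SVP (with p functions on hydrogen) in a conductor-like polarizable continuum model of water, in free energy (harmonic, 1 M), above the separated molecules. Its counterpart with the low modes is a 13.7 kcal/mol barrier at ωB97M-V/def2-TZVP//B3LYP-D3(BJ)/ma-def2-SVP (with p functions on hydrogen) in a conductor-like polarizable continuum model of water, in free energy (low modes after Grimme, 1 M), above the separated molecules.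

Up to here, every count has started from the separated molecules. The two reactants also form a complex at the reactant end of the path, and that minimum is a starting point of its own. Counted from it, the step has a 13.2 kcal/mol barrier at ωB97M-V/def2-TZVP//B3LYP-D3(BJ)/ma-def2-SVP (with p functions on hydrogen) in a conductor-like polarizable continuum model of water, in electronic energy, above the complex of the two partners. The free energy from the same complex comes to a 10.8 kcal/mol barrier at ωB97M-V/def2-TZVP//B3LYP-D3(BJ)/ma-def2-SVP (with p functions on hydrogen) in a conductor-like polarizable continuum model of water, in free energy (harmonic, 1 M), above the complex of the two partners.

How far apart do the two starting points lie? Counted from the complex of the two partners the barrier in electronic energy at B3LYP-D3(BJ)/ma-def2-SVP (with p functions on hydrogen) in a conductor-like polarizable continuum model of water is 6.0 kcal/mol higher than counted from the separated molecules. One caution: in a basis of this size each partner borrows the other's basis functions once the two are close, which lowers the complex and the transition state by a few kcal/mol against the separated molecules (basis-set superposition).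

Where does the step lead? The path has a -1.2 kcal/mol reaction energy at B3LYP-D3(BJ)/ma-def2-SVP (with p functions on hydrogen) in a conductor-like polarizable continuum model of water, in electronic energy, between the minima at the two ends of the path. The step has a -3.0 kcal/mol reaction energy at ωB97M-V/def2-TZVP//B3LYP-D3(BJ)/ma-def2-SVP (with p functions on hydrogen) in a conductor-like polarizable continuum model of water, in electronic energy, between the minima at the two ends of the path.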